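Start with the drawing: `C/[CH:6]=[C:1](/[CH:8]=O)[NH2:7]>>C[CH:6]([CH:8]=O)[C-:1]=[NH2+:7]`. The alkene carbon C1 carries two groups, an amino group through N7 and a formyl group through C8, and its partner across the double bond, C6, carries a methyl group and one hydrogen. This step is classed by the bonds that change in it: a carbon-carbon bond forms, a carbon-carbon bond breaks, a carbon-nitrogen single bond becomes a double bond and a carbon-carbon double bond becomes a single bond; the other members are steps that start from one molecule, taken from a public data set and computed anew, that share this pattern. Membership goes by the changing bonds and by which of them share an atom, not by what else the molecule bears; the largest member has 10 non-hydrogen atoms. The starting molecule is an open-chain aldehyde of four carbons, with the amine nitrogen on the carbon next to the aldehyde carbon, and with no charge on any atom as drawn. Four labelled atoms take part, C1, C6, C8 and N7, and the formyl carbon C8 is the one that changes its partner. The new bond C8-C6 forms and C1-C8 breaks, both in the same step. C1-C6 drops to a single bond, and C1-N7 rises to a double bond. At the saddle point, C1, C6 and C8 form a ring of three atoms, and N7 lies outside it. In the product, C6 is a saturated carbon bearing the formyl group, and it is the branch point of a skeleton that was a straight chain in the reactant. C1 has two neighbours, C6 and N7, bears no hydrogen and carries a formal negative charge, while N7 carries a formal positive charge. Measured from the minimum at the reactant end of the path, the two barriers share one level, B3LYP-D3(BJ)/def2-SVP, which also gave geometries and harmonic frequencies; the gas counts as ideal, 1 atm, 298.15 K; in this class one molecule passes through the saddle point. To reach a free energy of activation the electronic barrier is corrected for zero-point energy, for thermal enthalpy and, through minus the temperature times its change, for entropy. This step's barrier is 56.0 kcal/mol in electronic energy and 56.9 kcal/mol in free energy: a correction of +0.9 kcal/mol. The class is counted over 110 steps: their median correction is -1.6 kcal/mol, and four in five of them fall between -2.5 kcal/mol and -0.8 kcal/mol; the step told here lies over that range. An estimate for a further step of the class: its electronic barrier with 1.6 kcal/mol taken off, give or take 0.9 kcal/mol; at least four counted steps in five bear that out. Here: 56.0 kcal/mol less 1.6 kcal/mol leaves 54.4 kcal/mol, against 56.9 kcal/mol computed: 2.5 kcal/mol apart, outside the margin.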